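`C[C:4](C)=[CH2:5].FC(F)(F)[C:10](=[O:2])[O:1][OH:8]>>C[C:4]1(C)[CH2:5][O:8]1.FC(F)(F)[C:10]([OH:2])=[O:1]`

`C[C:4](C(F)(F)F)=[CH2:5].FC(F)(F)[C:10](=[O:2])[O:1][OH:8]>>C[C@:4]1(C(F)(F)F)[CH2:5][O:8]1.FC(F)(F)[C:10]([OH:2])=[O:1]`

The pair shown is made of two reactions of a single class: from left to right as drawn, an epoxidation of an alkene by a peracid (the Prilezhaev reaction) each time.

The single change between the methyl member and the trifluoromethyl member lies on C4 of the alkene: one of the two methyl groups that C4 bears in the methyl member is a trifluoromethyl group in the trifluoromethyl member. In each reaction the left-hand side holds two molecules. One is the alkene, with C4 double-bonded to the methylene carbon C5. The other is the peracid, in which C10 carries a trifluoromethyl group of its own, a double bond to O2 and a single bond to O1; O1 is bonded to O8, and O8 to H8. The right-hand side also holds two molecules: an epoxide, a three-membered ring of C4, C5 and O8, and a carboxylic acid, with the former H8 on O2 and a double bond from C10 to O1. For both reactions alike, the right-hand side has three bonds that the left-hand side lacks, C5-O8, C4-O8 and H8-O2, and two are gone, O8-H8 and O8-O1. C5-C4 drops to a single bond, C10-O2 drops to a single bond, and O1-C10 rises to a double bond. The changed group stands directly on C4, an atom whose bonds change, on both sides: on the alkene carbon at the left, on the ring carbon at the right.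

Which member has the lower, that is the more negative, reaction energy is said only for differences above 1.0 kcal/mol; the reaction energies compared are electronic ones, for the gas phase; structures are not part of the comparison: reactants and products are those optimised at B3LYP-D3(BJ)/def2-SVP for both levels; either member's reaction energy is a difference between the separate, relaxed molecules of the two sides: right-hand side less left-hand side.

Taken at B3LYP/def2-SVP, the reaction energy is -52.7 kcal/mol in the methyl member's case and -51.4 kcal/mol in the trifluoromethyl member's, so that the methyl member lies 1.3 kcal/mol lower.

The methyl member's reaction energy at B3LYP-D3(BJ)/def2-SVP amounts to -52.6 kcal/mol, the trifluoromethyl member's to -51.4 kcal/mol; the two differ by 1.2 kcal/mol, with the methyl member the lower.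

On paper, the trifluoromethyl member's reaction forwards and the methyl member's backwards add up to an exchange, whose energy is the trifluoromethyl member's reaction energy less the methyl member's.

The methyl member's reaction energy shifts by +0.1 kcal/mol between B3LYP/def2-SVP and B3LYP-D3(BJ)/def2-SVP; the trifluoromethyl member's shifts by 0.0 kcal/mol; that takes the difference from +1.3 kcal/mol to +1.2 kcal/mol: a change of 0.1 kcal/mol.

From 412 reactions of this class 570 pairs were formed and counted: a pair's difference changes by a median of 0.1 kcal/mol, against 0.1 kcal/mol for a reaction energy alone, both as sizes; in eight pairs out of ten the change is 0.2 kcal/mol or less; 315 pairs can be ranked at B3LYP/def2-SVP, and at B3LYP-D3(BJ)/def2-SVP the ranking is unchanged in 309, reversed in none and lost, as too close, in 6; that count includes this pair.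

For a pair of the class that was not counted, the difference at B3LYP/def2-SVP is kept as the estimate at B3LYP-D3(BJ)/def2-SVP, with 0.2 kcal/mol either way covering eight cases out of ten; the ranking is kept in 309 of 315 ranked pairs; here the difference is no steadier than a single reaction energy, whose median shift is 0.1 kcal/mol against 0.1 kcal/mol; agreement between the two settings is counted; the accuracy of either level is a separate matter.

This pair's own difference changes by 0.1 kcal/mol between the two settings, within the rule's 0.2 kcal/mol; the methyl member stays the lower member, at B3LYP/def2-SVP and at B3LYP-D3(BJ)/def2-SVP.

How often such an estimate holds was counted on some computed cases of the class; for further cases it may hold less often.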